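`C=C(C)/C(N)=[C:2](\[NH2:1])[NH:7]C`

Look at the carbon labelled C2. It carries two nitrogens: N1, an amino group, and N7, which bears a methyl group and one hydrogen. C2 is also double-bonded to a carbon that holds a further amino group and an isopropenyl group. The step is drawn as `C=C(C)/C(N)=[C:2](\[NH2:1])[NH:7]C>>[H]/[N:1]=[C:2](\[C-](N)C(=C)C)[NH2+:7]C`. What has moved? Compare the two sides and you find the former H1 on N7 in the product, where it sat on N1 in the reactant. So N7-H1 forms, N1-H1 breaks, C2-N1 rises to a double bond, and the double bond between C2 and its neighbouring carbon drops to a single bond. In the product, the carbon next to C2 carries a formal minus charge and N7 a formal plus charge. At the saddle point, the reacting atoms N1, C2, N7 and H1 form a ring of four atoms.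

What do you want to know about this step? How high is the saddle point, where does the product minimum lie, and how far do those numbers differ from level to level? The saddle point and the minima on both sides were optimised at B3LYP-D3(BJ)/def2-SVP, and every other level you meet here is a single point on those geometries. The level is B3LYP-D3(BJ)/def2-SVP in the gas phase and the energies are given in electronic energy, unless something else is named; a barrier is counted from the minimum at the reactant end of the path.

Start with the level that produced the geometries. The calculation gives a 45.7 kcal/mol barrier in electronic energy above the minimum at the reactant end of the path at B3LYP-D3(BJ)/def2-SVP in the gas phase. And the reaction energy? Next to the barrier stands a reaction energy of 28.6 kcal/mol in electronic energy between the minima at the two ends of the path at B3LYP-D3(BJ)/def2-SVP in the gas phase.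

Now keep those geometries and turn to the next level. What does the barrier come to? On the same geometries you get a 46.1 kcal/mol barrier in electronic energy above the minimum at the reactant end of the path at B3LYP/def2-SVP//B3LYP-D3(BJ)/def2-SVP in the gas phase. For the two ends of the path, you get a reaction energy of 29.3 kcal/mol in electronic energy between the minima at the two ends of the path at B3LYP/def2-SVP//B3LYP-D3(BJ)/def2-SVP in the gas phase. How large is the shift? Going from B3LYP-D3(BJ)/def2-SVP to B3LYP/def2-SVP//B3LYP-D3(BJ)/def2-SVP, in electronic energy in the gas phase, moves the barrier, counted from the minimum at the reactant end of the path, by 0.5 kcal/mol, which counts as about the same.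

One level remains, with another functional and another basis set. What comes out on the same geometries? You read a 45.7 kcal/mol barrier in electronic energy above the minimum at the reactant end of the path at ωB97M-V/def2-TZVP//B3LYP-D3(BJ)/def2-SVP in the gas phase. Beside it you have a reaction energy of 28.8 kcal/mol in electronic energy between the minima at the two ends of the path at ωB97M-V/def2-TZVP//B3LYP-D3(BJ)/def2-SVP in the gas phase. And the shift? Going from B3LYP-D3(BJ)/def2-SVP to ωB97M-V/def2-TZVP//B3LYP-D3(BJ)/def2-SVP, in electronic energy in the gas phase, moves the barrier, counted from the minimum at the reactant end of the path, by 0.0 kcal/mol, which counts as about the same.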